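Put yourself where the forecaster stood. You could see the structures and the bonds that change, and you could see no number from the calculation. Here is the reaction as drawn: `c1ccncc1-c1c(nc(-c2cc3c(n(C)[c:7](n3)[O-:2])cc2OC)[nH]1)C.C[CH2:3][Br:1]>>c12n([c:7](nc2cc(-c2[nH]c(c(C)n2)-c2cnccc2)c(c1)OC)[O:2][CH2:3]C)C.[Br-:1]`. The drawing shows a substitution of halide by an aryloxide. What can you read off the drawing? On the left, O2 carries the negative charge and sits on C7, a ring carbon between two ring nitrogens, one of which bears a methyl group. C3 carries Br1 and a methyl group. On the right, O2 is bonded to C3 and bromide is a separate ion. So O2-C3 forms and C3-Br1 breaks.

How high should the barrier be? The forecaster reasoned that the charge on O2 was shared with the ring nitrogen and the conjugated framework. It judged that this made O2 a softer and weaker donor than a simple alkoxide. It also thought that the methyl group on C3 would add a small penalty compared with a methyl halide. The forecaster reasoned that the bound partners would lie below the separated ones, and that this would add to the barrier. It concluded that the barrier would stand clearly above that of a simple alkoxide.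

And the two changing bonds? The forecaster pictured a displacement at a primary carbon with a loose saddle point. It expected O2-C3 there to remain clearly longer than in the product. It expected C3-Br1 to be clearly stretched beyond its length in the reactant.

Now the calculation. Coordinates and energies were obtained with a neural network potential, OrbMol v2. Barriers start from the complex of the two partners, in gas-phase electronic energy, except where stated. How high does the barrier lie, then? The climb comes out as a 17.5 kcal/mol barrier. The blind guess of 15.0 kcal/mol for the barrier lay 2.5 kcal/mol too low. The path started from one starting conformer.

Next, the bond that forms. The optimised structures have an O2-C3 distance of 1.47 Å in the path's last minimum, beside O2-C3 measuring 2.03 Å at the transition state. For this new bond, the guess of 1.97 Å for O2-C3 proved 0.06 Å too short. GFN2-xTB yielded charges and Wiberg bond orders. The calculation yields an O2-C3 bond order of 0.31 in the transition structure. What about the bond that O2 keeps to the ring? That one stands at a C7-O2 bond order of 1.37.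

Now the leaving bromine. Its bond to C3 shows a C3-Br1 bond order of 0.52. And the length? The computed structures have C3-Br1 measuring 1.98 Å at the path's reactant end, beside C3-Br1 measuring 2.49 Å in the transition state. The forecast of 2.40 Å for C3-Br1 proved 0.09 Å too short. The potential was fitted to ωB97M-V with def2-TZVPD.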